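The bonds that form and break come first, and we put the whole step on the board: `[CoH:3]<-1(<-[P:4](C)(C)C)(<-[C-]#[O+])(<-[CH2:5]=[CH:6]1[C@H]1O[C@@H](n2cnc3c(nc(nc32)Cl)NOC)[C@H](O)[C@@H]1O)<-[C-:1]#[O+]>>[Co:3](<-[P:4](C)(C)C)(<-[C-]#[O+])(<-[C-:1]#[O+])[C@H:6]([C@@H]1[C@H]([C@@H](O)[C@@H](O1)n1c2nc(nc(NOC)c2nc1)Cl)O)[CH3:5]`. C5-H3 forms while Co3-H3 and Co3-C5 turn into an agostic contact. What happens here is an insertion of an alkene into a cobalt-hydrogen bond that gives the branched alkyl. At the start Co3 bears trimethylphosphine and two carbon monoxide ligands. Co3 also holds H3 and, side-on, the alkene C5-C6, and C6 carries a sugar ring that ends in a chlorinated purine with a methoxyamino group. On the end drawing, C6 sits on Co3 as an alkyl carbon, and C5 with H3 is a methyl group on C6. C1 is the carbon of one carbon monoxide and P4 is the phosphorus of the phosphine, and we keep an eye on both. The source of the structures and energies is a neural network potential, OrbMol v2; OrbMol v2 approximates ωB97M-V/def2-TZVPD, and a small network trained at that level on similar steps corrected both geometries and energies.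

Now we ask what the drawing leaves open. How does the alkene lie against the cobalt-hydrogen bond? At the start the alkene lies across the line from Co3 to H3, and at the transition state it is still partly turned. Where does the phosphine stand relative to H3? On Co3, P4 starts beside H3, and at the end it still stands beside H3. Does the metal keep any hold on H3 and C5 at the end? The drawing leaves it out, but at the end H3 and C5 are still held by Co3, an agostic contact. Which spin state do we assign? The complex was taken as a singlet at all three points. Did we try other arrangements of the ligands, or other sites on the molecule? Forms with the ligands rearranged were not computed. No other reactive group of the molecule was tested.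

We follow the hydrogen first. How far has it travelled at the top of the climb? Co3-H3 passes from 1.47 Å through 1.49 Å in the transition state to 1.77 Å. C5-H3 moves from 1.65 Å at the saddle point to 1.16 Å in the product form. Then we turn to the carbons. Co3-C5 is 2.04 Å in the reactant form, 2.08 Å in the transition structure and 2.22 Å in the product form. At the saddle point C6-C5 is 1.41 Å; it is 1.40 Å in the reactant form and 1.51 Å in the product form. Co3-C6 is 2.04 Å at the saddle and 1.95 Å in the product form. What do the other ligands do meanwhile? In the reactant form Co3-P4 is 2.16 Å, at the transition state 2.21 Å, in the product form 2.24 Å. Co3-C1 measures 1.77 Å at the transition state, against 1.81 Å in the reactant form and 1.75 Å in the product form.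

Last come the energies. The zero is the starting form, in gas-phase electronic energy. We write an activation barrier of 13.2 kcal/mol on the board. The path was traced from a single starting conformer. Beside it we write a return barrier of 12.2 kcal/mol. The end lies 1.0 kcal/mol above the start. The electronic energies hold no zero-point energy, while a hydrogen moves in this step. The drawing fixed which carbon ends on cobalt, and the calculation did not choose it.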